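Question: for the reaction `Cl[C:5]#[N+:6][O-:1].CO[C:9]1=[CH:7]CCCC1>>CO[C@:9]12CCCC[C@H:7]1[O:1][N:6]=[C:5]2Cl`, which bonds change, how far have they come at the transition state, and how high is the barrier?

Chlorine sits on C5, the carbon of the triple bond to N6, and N6 carries the formally negative oxygen O1. The other molecule is a six-membered ring in which a methoxy group sits on C9, and C9 is double-bonded to C7, which bears one hydrogen. Partner A is `[O-:1][N+:6]#[C:5]Cl`, which bears O1, C5 and N6, and partner B is `CO[C:9]1=[CH:7]CCCC1`, which bears C7 and C9. As drawn, from left to right, this step is a 1,3-dipolar cycloaddition of a nitrile oxide to an alkene. Two bonds form, C5-C9 and O1-C7, and a ring of five atoms closes. As drawn, the triple bond C5-N6 becomes a double bond and C9-C7 drops to a single bond.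

The forecaster reasoned that the methoxy group would make C7 the electron-rich end of the alkene and that chlorine would leave C5 the electrophilic end of the dipole. The forecaster judged that the natural pairing would therefore join C5 to C7. It reasoned that sending C5 to C9 would be a mismatch of the two ends and would raise the barrier. The forecaster expected a quaternary centre at C9 to add to that barrier. The forecaster expected C5-C9 to stay long because the dipole carbon would have to approach a fully substituted carbon. The forecaster expected O1-C7 to tighten more easily between a small oxygen and a nucleophilic carbon. The forecaster concluded that O1-C7 would be further along at the transition state because the carbon-oxygen bond would have the shorter equilibrium length.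

The optimised transition state, with a single imaginary frequency of 370i cm-1, shows C5-C9 at 2.25 Å and O1-C7 at 2.39 Å at the transition state. The forecast of 2.32 Å for C5-C9 came out 0.07 Å too long, which counts as a hit. The forecast of 2.12 Å for O1-C7 came out 0.27 Å too short.

How far has each bond come? The bond orders are of Wiberg's kind, in the IAO basis, at B3LYP-D3(BJ)/def2-SVP. C5-C9 has made 28% of its change in bond order at the transition state, and O1-C7 has made 23% of its change in bond order. The bond order of C5-C9 at the transition state, 0.26, and that of O1-C7, 0.21, are about the same. On the relative progress of the two forming bonds, the blind forecast that O1-C7 would be further along than C5-C9 at the transition state stays open: the calculation does not settle it. The same structure also has a bond order of 2.01 for C5-N6 at the transition state, a bond order of 1.50 for C9-C7 and a bond order of 1.38 for O1-N6. On average the two forming bonds stand at 26% of their change in bond order, and the saddle point is early. Along the path the bonds change in one stage.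

Now the energies of the step. Barriers are counted from the separated molecules; unless something else is named they are given in free energy (low modes after Grimme, 1 atm), in the gas phase, at ωB97M-V/def2-TZVP//B3LYP-D3(BJ)/def2-SVP. Which pairing of frontier orbitals lies closer? The gap from the HOMO of partner A to the LUMO of partner B at B3LYP-D3(BJ)/def2-SVP, 8.2 eV, is larger than the gap from the HOMO of partner B to the LUMO of partner A at B3LYP-D3(BJ)/def2-SVP, 5.0 eV. What does it cost to bend each partner into shape? The electronic distortion energy of partner B at B3LYP-D3(BJ)/def2-SVP in the gas phase, 6.2 kcal/mol, is smaller than that of partner A, 20.2 kcal/mol. The 20.2 kcal/mol of electronic energy to distort partner A, the 6.2 kcal/mol of electronic energy to distort partner B and the electronic interaction energy of -19.9 kcal/mol between them add up to the barrier of 6.5 kcal/mol in electronic energy above the separated molecules at B3LYP-D3(BJ)/def2-SVP in the gas phase.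

For the whole step, the calculation gives a barrier of 26.5 kcal/mol in free energy (low modes after Grimme, 1 atm) above the separated molecules at ωB97M-V/def2-TZVP//B3LYP-D3(BJ)/def2-SVP in the gas phase. The blind forecast of 27.0 kcal/mol for the barrier in free energy (low modes after Grimme, 1 atm) above the separated molecules at ωB97M-V/def2-TZVP//B3LYP-D3(BJ)/def2-SVP in the gas phase came out 0.5 kcal/mol too high, which counts as a hit. The step closes with a reaction energy in free energy (low modes after Grimme, 1 atm) between the separate, relaxed molecules of the two sides at ωB97M-V/def2-TZVP//B3LYP-D3(BJ)/def2-SVP in the gas phase that comes to -39.6 kcal/mol.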